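`c1ccc(/[CH:1]=[CH:4]/[CH:8]=[CH:3]\[CH:5]=[CH:9]/[CH:7]=[CH2:6])cc1`

A phenyl group sits on C1, and C6, at the other end of the chain, is a methylene end, as the reaction shows: `c1ccc(/[CH:1]=[CH:4]/[CH:8]=[CH:3]\[CH:5]=[CH:9]/[CH:7]=[CH2:6])cc1>>c1ccc([C@@H:1]2[CH2:6]\[CH:7]=[CH:9]/[CH:5]=[CH:3]\[CH:8]=[CH:4]/2)cc1`. Next to C1 stands C4, and next to C6 stands C7; each of these two chain carbons carries one hydrogen.

The drawn product holds an eight-membered carbon ring. C6-C1 forms in this step. C4-C1, C3-C8, C9-C5 and C6-C7 each drop to a single bond, and C8-C4, C5-C3 and C7-C9 each rise to a double bond. As drawn, from left to right, this step is an 8 pi electrocyclic ring closure of an octatetraene. The barrier is counted from the lowest conformer of the tetraene; the reactant end of the computed path is a coiled form of the chain that lies above that conformer, so a height counted from that end is smaller and is not the barrier of the reaction.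

The saddle point and the minima on both sides were optimised at B3LYP-D3(BJ)/def2-SVP in the gas phase, and every other level here is a single-point energy on those geometries. How high is the barrier at the level of the geometries, what do the other levels give for this same saddle point, and how far does each value stand from the reference?

Energies are given in electronic energy at B3LYP-D3(BJ)/def2-SVP in the gas phase and a barrier is counted from the reactant at its lowest located minimum, unless something else is named. For the ring closure, the calculation finds a 12.7 kcal/mol barrier at B3LYP-D3(BJ)/def2-SVP in the gas phase, in electronic energy, above the reactant at its lowest located minimum.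

Two further levels share the basis set of the geometries. The first of them yields an 11.6 kcal/mol barrier at PBE0-D3(BJ)/def2-SVP//B3LYP-D3(BJ)/def2-SVP in the gas phase, in electronic energy, above the reactant at its lowest located minimum. The second yields a 14.0 kcal/mol barrier at ωB97X-D/def2-SVP//B3LYP-D3(BJ)/def2-SVP in the gas phase, in electronic energy, above the reactant at its lowest located minimum.

Three remaining levels differ from one another in basis set. This series opens with a 14.1 kcal/mol barrier at M06-2X/6-31G(d)//B3LYP-D3(BJ)/def2-SVP in the gas phase, in electronic energy, above the reactant at its lowest located minimum. Next stands a 14.3 kcal/mol barrier at M06-2X/6-311+G(d,p)//B3LYP-D3(BJ)/def2-SVP in the gas phase, in electronic energy, above the reactant at its lowest located minimum. The series closes with a 15.8 kcal/mol barrier at M06-2X/def2-TZVP//B3LYP-D3(BJ)/def2-SVP in the gas phase, in electronic energy, above the reactant at its lowest located minimum.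

What energy separates the product from the reactant, level by level, in the same sequence? The closure comes out with a -4.5 kcal/mol reaction energy at B3LYP-D3(BJ)/def2-SVP in the gas phase, in electronic energy, between the reactant and the product, each at its lowest located minimum. Next comes a -10.1 kcal/mol reaction energy at PBE0-D3(BJ)/def2-SVP//B3LYP-D3(BJ)/def2-SVP in the gas phase, in electronic energy, between the reactant and the product, each at its lowest located minimum. Then comes a -12.6 kcal/mol reaction energy at ωB97X-D/def2-SVP//B3LYP-D3(BJ)/def2-SVP in the gas phase, in electronic energy, between the reactant and the product, each at its lowest located minimum. The three remaining values open with a -10.5 kcal/mol reaction energy at M06-2X/6-31G(d)//B3LYP-D3(BJ)/def2-SVP in the gas phase, in electronic energy, between the reactant and the product, each at its lowest located minimum. Beside it stands a -9.4 kcal/mol reaction energy at M06-2X/6-311+G(d,p)//B3LYP-D3(BJ)/def2-SVP in the gas phase, in electronic energy, between the reactant and the product, each at its lowest located minimum. The series ends with a -7.6 kcal/mol reaction energy at M06-2X/def2-TZVP//B3LYP-D3(BJ)/def2-SVP in the gas phase, in electronic energy, between the reactant and the product, each at its lowest located minimum.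

That leaves the question of how far each barrier stands from the reference, again in the same sequence. Take the two levels on the basis set of the geometries. With B3LYP-D3(BJ)/def2-SVP as the reference, PBE0-D3(BJ)/def2-SVP//B3LYP-D3(BJ)/def2-SVP gives a barrier, counted from the reactant at its lowest located minimum, that is 1.1 kcal/mol lower, in electronic energy in the gas phase. With B3LYP-D3(BJ)/def2-SVP as the reference, ωB97X-D/def2-SVP//B3LYP-D3(BJ)/def2-SVP gives a barrier, counted from the reactant at its lowest located minimum, that is 1.3 kcal/mol higher, in electronic energy in the gas phase.

Now the three levels that differ from one another in basis set. With B3LYP-D3(BJ)/def2-SVP as the reference, M06-2X/6-31G(d)//B3LYP-D3(BJ)/def2-SVP gives a barrier, counted from the reactant at its lowest located minimum, that is 1.4 kcal/mol higher, in electronic energy in the gas phase. With B3LYP-D3(BJ)/def2-SVP as the reference, M06-2X/6-311+G(d,p)//B3LYP-D3(BJ)/def2-SVP gives a barrier, counted from the reactant at its lowest located minimum, that is 1.6 kcal/mol higher, in electronic energy in the gas phase. With B3LYP-D3(BJ)/def2-SVP as the reference, M06-2X/def2-TZVP//B3LYP-D3(BJ)/def2-SVP gives a barrier, counted from the reactant at its lowest located minimum, that is 3.1 kcal/mol higher, in electronic energy in the gas phase.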